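Which groups sit at the reacting atoms? Two molecules meet in `CC/[CH:7]=[CH:1]/[CH:4]=[CH2:8].COC(=O)C[CH:3]=[O:5]>>CC[C@H:7]1[CH:1]=[CH:4][CH2:8][C@H:3](CC(=O)OC)[O:5]1`. An ethyl group stands on C7, one end of the chain C7, C1, C4, C8, and C8 at the other end is a bare methylene end. The aldehyde carbon C3 bears one hydrogen and is joined through a methylene to the ester group. O5 is the aldehyde oxygen.

Which bonds must change? As drawn, from left to right, this step is a hetero-Diels-Alder reaction of a diene with a heterodienophile. C8-C3 forms and C7-O5 closes the six-membered ring of the product. C1-C7 drops to a single bond, C8-C4 drops to a single bond, and C3-O5 drops to a single bond. C4-C1 rises to a double bond.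

What would one expect from these structures? The forecaster reasoned that the ester group one methylene away from C3 would activate the aldehyde only mildly. The forecaster argued that the carbon-oxygen pi bond was strong and poorly matched in energy with the diene. The barrier should lie above that of an all-carbon counterpart of this step. The forecaster reasoned that a strong new carbon-oxygen sigma bond would take the reaction clearly downhill, and it expected less energy to be released than in a carbocyclic counterpart.

How high is the barrier? Unless the sentence names something else, read every energy as electronic energy at ωB97M-V/def2-TZVP on geometries from B3LYP-D3(BJ)/def2-SVP in the gas phase and every barrier as measured from the separated molecules. The calculation finds a 20.0 kcal/mol barrier at ωB97M-V/def2-TZVP//B3LYP-D3(BJ)/def2-SVP in the gas phase, in electronic energy, above the separated molecules. The blind forecast of 27.0 kcal/mol for the barrier in electronic energy above the separated molecules at ωB97M-V/def2-TZVP//B3LYP-D3(BJ)/def2-SVP in the gas phase lies 7.0 kcal/mol over the calculated value.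

What does each kind of energy make of the same saddle point? Zero-point energy brings a 22.5 kcal/mol barrier at ωB97M-V/def2-TZVP//B3LYP-D3(BJ)/def2-SVP in the gas phase, in electronic energy with zero-point energy, above the separated molecules. Enthalpy gives a 21.3 kcal/mol barrier at ωB97M-V/def2-TZVP//B3LYP-D3(BJ)/def2-SVP in the gas phase, in enthalpy, above the separated molecules. The free energy of activation is the difference in free energy between the saddle point and the starting molecules, the quantity that enters a rate. Its first value is a 37.0 kcal/mol barrier at ωB97M-V/def2-TZVP//B3LYP-D3(BJ)/def2-SVP in the gas phase, in free energy (harmonic, 1 atm), above the separated molecules. A separate treatment of the low modes gives a 37.4 kcal/mol barrier at ωB97M-V/def2-TZVP//B3LYP-D3(BJ)/def2-SVP in the gas phase, in free energy (low modes after Grimme, 1 atm), above the separated molecules. A change of standard state yields a 35.5 kcal/mol barrier at ωB97M-V/def2-TZVP//B3LYP-D3(BJ)/def2-SVP in the gas phase, in free energy (low modes after Grimme, 1 M), above the separated molecules. The harmonic counterpart is a 35.1 kcal/mol barrier at ωB97M-V/def2-TZVP//B3LYP-D3(BJ)/def2-SVP in the gas phase, in free energy (harmonic, 1 M), above the separated molecules.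

From where is the count taken? The two partners can also form a complex, a minimum at the reactant end of the path and a zero of its own. From there the saddle point stands at a 23.4 kcal/mol barrier at ωB97M-V/def2-TZVP//B3LYP-D3(BJ)/def2-SVP in the gas phase, in electronic energy, above the complex of the two partners. The same zero gives a 26.9 kcal/mol barrier at ωB97M-V/def2-TZVP//B3LYP-D3(BJ)/def2-SVP in the gas phase, in free energy (low modes after Grimme, 1 M), above the complex of the two partners.

Where does the step lead? The path closes with a reaction energy of -22.7 kcal/mol at ωB97M-V/def2-TZVP//B3LYP-D3(BJ)/def2-SVP in the gas phase, in electronic energy, between the minima at the two ends of the path. It also shows a reaction energy of -19.6 kcal/mol at B3LYP-D3(BJ)/def2-SVP in the gas phase, in electronic energy, between the minima at the two ends of the path. The calculation adds a reaction energy of -31.2 kcal/mol at ωB97M-V/def2-TZVP//B3LYP-D3(BJ)/def2-SVP in the gas phase, in electronic energy, between the separate, relaxed molecules of the two sides. The blind forecast of -18.0 kcal/mol for the reaction energy in electronic energy between the separate, relaxed molecules of the two sides at ωB97M-V/def2-TZVP//B3LYP-D3(BJ)/def2-SVP in the gas phase lies 13.2 kcal/mol over the calculated value.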